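How far along its path does the saddle point of this step lie, how does that position go with the reaction energy, and where does the step stand among its like?

In the reaction as drawn, `Cl[B:9](Cl)[CH2:5]/[CH:1]=[CH:6]/c1ccccc1>>Cl[B:9](Cl)[C@H:6](c1ccccc1)[CH:1]=[CH2:5]`, the reacting atoms are boron B9 and the three carbons C5, C1 and C6. B9 bears two chlorine atoms, and both stay on it from end to end. In the reactant, `Cl[B:9](Cl)[CH2:5]/[CH:1]=[CH:6]/c1ccccc1`, C5 is a methylene carbon with two hydrogens, joined to B9 and to C1. C1 carries one hydrogen and is doubly bonded to C6. C6 carries one hydrogen and the phenyl group. The double bond is drawn trans, with C5 and the phenyl group on opposite sides of it. The dichloroboryl group, the phenyl group and the hydrogens are all that the three carbons bear.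

The step drawn here, read from left to right, is a 1,3-borotropic shift of an allylboron compound.

The account of the step runs along its bonds. B9-C5 breaks. B9-C6 forms. C5-C1 rises to a double bond, and C1-C6 drops to a single bond. That makes one bond formed, one broken and two changed in order, and all four lie within the chain of reacting atoms. The boron atom passes from one end of the three-carbon chain to the other, and the double bond shifts along the same chain in the opposite sense.

The product, `[CH2:5]=[CH:1][C@H:6]([B:9](Cl)Cl)c1ccccc1`, is an isomer of the reactant. Its C5 is a methylene end, with the same two hydrogens, doubly bonded to C1 and free of boron. C1 remains the middle carbon of the chain and keeps its one hydrogen. C6 now has four different partners: its hydrogen, the phenyl group, B9 and C1. It is a stereocentre, drawn with one defined configuration, and the reactant has no such centre. The phenyl group stays on C6 throughout. In the reactant it sits directly on a carbon of the double bond, and in the product it sits on the carbon next to the double bond. B9 has three partners in both structures, two chlorine atoms and one carbon, and neither structure carries a formal charge.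

A bond's progress is the share made of its change in Wiberg bond order from end to end of the path; the energies, electronic, in the gas phase, at B3LYP-D3(BJ)/def2-SVP, count from the minimum at the reactant end of the path. The barrier comes to 26.0 kcal/mol, the reaction energy to +6.0 kcal/mol. The saddle point in numbers: B9-C6 1.75 Å (bond order 0.64) and B9-C5 1.90 Å (bond order 0.51). On the mean the two forming and breaking bonds have come 57% of their way at the saddle point; the 135 steps of its class computed alike show a median of 54%, eight of ten between 49% and 59%: this step lies inside that span. Halved at the median of their reaction energies, +4.5 kcal/mol, these steps show a median of 52% at the saddle points of the less uphill half and of 54% in the other half: 2 points apart, the less uphill half the less far along, but step by step the tie is weak (a correlation of +0.49 between reaction energy and progress; under +0.50): in this class the two halves do not part clearly; this step is of the more uphill half. Beside two other classes computed alike, from the most downhill on, each with its median reaction energy and the median of how far the bonds have come at its saddle points: an allylboration of an aldehyde, 88 steps: -35.9 kcal/mol, 38%; a Claisen-type [3,3]-sigmatropic rearrangement of an allyl vinyl or allyl aryl ether, sulfide or amine, 2,132 steps: -16.3 kcal/mol, 44%; this step's class, 135 steps: +4.5 kcal/mol, 54%. On a next step of this step's class allow for 5 points to either side of the class's median: eight of ten or more of its steps lie within that.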